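A: The step reads `[Au+:4]<-1(<-[C:1](#[C:2]1c1c(ccc(S(=O)(Nc2oc3c(n2)cccc3)=O)c1)[NH2:5])C)<-[C:3]1N(c2c(C)cccc2C)C=CN1c1c(C)cccc1C>>[Au:4](<-[C:3]1N(C=CN1c1c(C)cccc1C)c1c(C)cccc1C)[C:2]1=[C:1]([NH2+:5]c2c1cc(cc2)S(=O)(=O)Nc1oc2ccccc2n1)C`.

B: An arrow in the drawing shows a ligand atom that lends electrons to the metal, and neighbouring carbons with arrows are held side-on as one unit.

A: Both energies and geometries were computed with the neural network potential OrbMol v2.

B: Take the far end first: a benzoxazole, whose ring carbon between oxygen and nitrogen carries the nitrogen of a sulfonamide.

A: The sulfur of that group sits on a benzene ring, para to the amine N5, and the ring carbon beside the one holding N5 carries C2.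

B: C2 is triple-bonded to C1, and C1 carries a methyl group.

A: Then comes the metal: Au4 holds C1 and C2 side-on and also holds C3.

B: The ligands on Au4 at the start include a dixylyl imidazolylidene carbene. The complex holds a single positive charge overall, and the counterion was left out.

A: What happens in this step?

B: The step is the closure of a five-membered ring by a neighbouring heteroatom on a gold-bound alkyne. As drawn, C1-N5 forms while Au4-C1 breaks.

A: The forecaster was given the structures, the type of step, the method and a remark on the start, but no number. The forecaster reasoned that the strongly donating carbene opposite the alkyne let the gold slip toward C2, leaving C1 electrophilic. It found that slip reasonably easy, with only a methyl group on C1 and the aryl ring on C2. It judged N5 a weak nucleophile, its lone pair shared with the ring and further drained by the sulfonyl group para to it. It also saw an awkward closure, with N5 reaching the in-plane alkyne orbital across a rigid ortho framework while the alkyne bent, and it settled on a barrier of middling height, above that of an electron-rich aniline. It placed the saddle point central to slightly late, with the metal becoming sigma-bound to C2. It counted the new carbon-nitrogen sigma bond and the strong gold-vinyl bond as a gain against the lost alkyne pi bond. It still held the net gain to a modest one, as the charge in the bare complex sat on an acidic ammonium nitrogen that had lost its conjugation and was destabilised by the sulfonyl group.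

B: What did the calculation find for the two changing bonds?

A: C1-N5 is 2.27 Å in the transition state and 1.52 Å at the end. Au4-C1 is 2.77 Å at the saddle point, against 2.25 Å at the start and 3.07 Å at the end.

B: And the alkyne?

A: C2-C1 is 1.23 Å at the start, 1.26 Å at the transition state and 1.33 Å at the end. Au4-C2 runs from 2.24 Å through 2.08 Å in the transition state to 2.04 Å.

B: And the angles at the metal?

A: The angle Au4-C2-C1 reads 109° at the saddle, against 74° at the start and 130° at the end. The angle C3-Au4-C2 is 177° both at the transition state and at the end.

B: How did the forecast do on those two bonds?

A: On C1-N5 at the saddle the forecaster offered 2.00 Å, which is 0.27 Å too short. The guess of 2.75 Å for Au4-C1 at the saddle came out 0.02 Å too short.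

B: And the energies?

A: OrbMol v2 was fitted to ωB97M-V/def2-TZVPD; a small network taught at this level on like steps corrected the electronic energies. The electronic energies hold no zero-point energy. Numbers mean gas-phase electronic energy, counted from the starting form. The step has a barrier that comes to 16.0 kcal/mol. The barrier rests on one initial conformer. Counted from the start, the final form is 2.6 kcal/mol lower, with a barrier that comes to 18.6 kcal/mol for the way back.

B: And the forecast on those?

A: On the barrier the forecaster offered 15.0 kcal/mol, which is 1.0 kcal/mol too low. For end minus start the forecast came to -6.0 kcal/mol, 3.4 kcal/mol too low.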